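The methoxy member: `CO[C:10]1=[CH:1][C@@H:11]2[CH:2]=[C:7](c3ccccc3)[C@H:9]1[C:3](=O)[O:5]2>>O=[C:3]=[O:5].CO[c:10]1[cH:9][c:7](-c2ccccc2)[cH:2][cH:11][cH:1]1`

The trifluoromethyl member: `O=[C:3]1[C@H:9]2[C:7](c3ccccc3)=[CH:2][C@@H:11]([O:5]1)[CH:1]=[C:10]2C(F)(F)F>>O=[C:3]=[O:5].FC(F)(F)[c:10]1[cH:9][c:7](-c2ccccc2)[cH:2][cH:11][cH:1]1`

Taken from left to right as drawn, the one reaction is a retro-Diels-Alder loss of carbon dioxide from the bicyclic adduct of a 2-pyrone and an alkyne and so is the other.

Same in both reactions: the left-hand side is one bicyclic molecule, a six-membered carbon ring spanned by an ester bridge. That bridge runs from C9 through C3, which bears the carbonyl oxygen, and on through O5 to C11. The ring holds the double bonds C7-C2 and C10-C1, and a phenyl group stands on C7. The right-hand side is two molecules: carbon dioxide, made of C3, O5 and the carbonyl oxygen, and a benzene ring that bears the phenyl group and the varied group.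

Two bonds break, C9-C3 and C11-O5, and the right-hand side has no bond between atoms that are unbonded on the left. O5-C3 rises to a double bond. C9-C7, C9-C10, C2-C11 and C11-C1 gain double-bond character, and C7-C2 and C10-C1, drawn double on the left, are bonds of the benzene ring on the right.

One group differs, the one on C10: the methoxy member has a methoxy group there, bound through its oxygen, and the trifluoromethyl member a trifluoromethyl group, bound through its carbon. On the left-hand side, C10 is a double-bond carbon and a neighbour of C9, the atom whose bond to C3 breaks; C1 lies between C10 and C11. On the right-hand side, the group stands on a carbon of the benzene ring, with C9 between that carbon and C7.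

What is compared throughout is the electronic reaction energy in the gas phase; a reaction energy is, for both members, the difference between the separate, relaxed molecules of the two sides, left-hand side subtracted from right-hand side; reaction energies are ranked with their signs, the more negative being the lower, and not ranked at 1.0 kcal/mol or less apart; the four numbers rest on the structures optimised at B3LYP-D3(BJ)/def2-SVP.

At B3LYP-D3(BJ)/def2-SVP the methoxy member shows a reaction energy of -44.0 kcal/mol, the trifluoromethyl member one of -46.6 kcal/mol, so that the trifluoromethyl member lies 2.6 kcal/mol lower.

At ωB97M-V/def2-TZVP the reaction energy of the methoxy member is -40.7 kcal/mol and that of the trifluoromethyl member -43.6 kcal/mol; the two differ by 2.9 kcal/mol, with the trifluoromethyl member the lower.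

Run the trifluoromethyl member's reaction forwards and the methoxy member's backwards, on paper: the energy of that exchange is the trifluoromethyl member's reaction energy less the methoxy member's.

The methoxy member's reaction energy shifts by +3.3 kcal/mol between B3LYP-D3(BJ)/def2-SVP and ωB97M-V/def2-TZVP; the trifluoromethyl member's shifts by +3.0 kcal/mol; the difference between the two changes by 0.3 kcal/mol, from -2.6 kcal/mol to -2.9 kcal/mol.

From 245 reactions of this class 326 pairs were formed and counted: a pair's difference changes by a median of 0.3 kcal/mol, against 3.7 kcal/mol for a reaction energy alone, both as sizes; in eight pairs out of ten the change is 0.6 kcal/mol or less; for the 247 pairs that can be ranked at B3LYP-D3(BJ)/def2-SVP, the ranking at ωB97M-V/def2-TZVP is the same in 227, reversed in none and too close to call in 20; this pair was itself counted.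

In the case of one more pair from this class, estimate the difference at ωB97M-V/def2-TZVP by the one at B3LYP-D3(BJ)/def2-SVP; eight times out of ten the two lie within 0.6 kcal/mol; the lower member stays the lower in 227 of 247 pairs that can be ranked; the 0.3 kcal/mol of a difference compares with 3.7 kcal/mol for a reaction energy on its own: at least double; the accuracy of either level is not what these counts test.

Held against that rule, this pair's difference changes by 0.3 kcal/mol, within the rule's 0.6 kcal/mol; at B3LYP-D3(BJ)/def2-SVP as at ωB97M-V/def2-TZVP, the lower reaction energy belongs to the trifluoromethyl member.

How often such an estimate holds was counted on some computed cases of the class; for further cases it may hold less often.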